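`Cl[C:7]#[N+:2][N-:4]c1ccccc1.CO[C:5](C)=[CH2:8]`

What I look at first on a drawing like this is what hangs on the reacting atoms. In one partner a chlorine sits on C7, and C7 is triple-bonded to N2. N2 carries a formal plus charge and its neighbour N4 a formal minus charge, and N4 also bears a phenyl ring. In the other partner C5 bears a methoxy group and a methyl group, and it is double-bonded to C8, a plain methylene end. Here is the whole step as drawn: `Cl[C:7]#[N+:2][N-:4]c1ccccc1.CO[C:5](C)=[CH2:8]>>CO[C@@:5]1(C)[N:4](c2ccccc2)[N:2]=[C:7](Cl)[CH2:8]1`.

As drawn, from left to right, this step is a 1,3-dipolar cycloaddition of a nitrile imine to an alkene.

C7-C8 forms and N4-C5 forms, and the product holds a five-membered ring made of C5, N4, N2, C7 and C8. C8-C5 drops to a single bond. C7-N2 is drawn triple on the left and double on the right. The chlorine stays on C7, the phenyl ring on N4, and the methoxy and methyl groups on C5, and the formal charges are gone from N2 and N4. For a chemist, the drawing stops there: it says which atoms end up joined, and it gives neither a height nor a sequence for the changes.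

Now to the calculation. Here the level is B3LYP-D3(BJ)/def2-SVP in the gas phase, energies are told in electronic energy and a barrier is measured from the complex of the two partners, save where something else is named. Bond orders are Wiberg bond orders in the IAO basis. The path runs in one stage.

The atoms to look at are C7 and C8 on one side and N4 and C5 on the other: in the calculation, the point at 1% of the stretch of the path in which the bonds change has an electronic energy at B3LYP-D3(BJ)/def2-SVP in the gas phase of 4.9 kcal/mol above the complex of the two partners, with 2.72 Å for C7-C8 (bond order 0.07), 2.83 Å for N4-C5 (0.04).

Where does the transition state lie? The transition state lies at 18% of the stretch of the path in which the bonds change. Judged by how far the bond changes have come at the transition state, 14% on average (under 40% early, over 60% late), the transition state is early; the per cent of the stretch says where it lies on the way, which is another measure.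

How high is the pass between the two ends? The climb comes out as a 6.0 kcal/mol barrier above the complex of the two partners, in electronic energy at B3LYP-D3(BJ)/def2-SVP in the gas phase. Beside it stands a 9.5 kcal/mol barrier above the complex of the two partners, in electronic energy at ωB97M-V/def2-TZVP//B3LYP-D3(BJ)/def2-SVP in the gas phase.

Now the two new bonds, C7-C8 and N4-C5. Do they change together or one after the other? Along the path N4-C5 lags behind C7-C8. When has each of them made half of its change? C7-C8 has made half of its change by 36% of the stretch of the path in which the bonds change, and N4-C5 has made half of its change by 65% of that stretch.

Look again at C7 and C8, then at N4 and C5: the point at 75% of the stretch of the path in which the bonds change has an electronic energy at B3LYP-D3(BJ)/def2-SVP in the gas phase of 31.9 kcal/mol below the complex of the two partners, with 1.54 Å for C7-C8 (bond order 0.97), 2.03 Å for N4-C5 (0.57). The point at 75% of that stretch is not the path's end: its energy stands 30.1 kcal/mol above the minimum at the product end of the path. Over the step as drawn the calculation finds a reaction energy of -62.0 kcal/mol between the minima at the two ends of the path, in electronic energy at B3LYP-D3(BJ)/def2-SVP in the gas phase.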